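Study note on one step: `C/[N:3]=[N+:7](\C)[N-:9]C(=O)C(F)(F)F.CC(=O)O[CH:2]=[CH2:6]>>CC(=O)O[C@H:2]1[N:9](C(=O)C(F)(F)F)[N:7](C)[N:3](C)[CH2:6]1`.

The forecaster's first thought on seeing the structures was that the trifluoroacetyl group on N9 should drain charge away from the three nitrogens. As drawn, from left to right, this step is a 1,3-dipolar cycloaddition of an azimine to an alkene. Partner A is `C/[N:3]=[N+:7](\C)[N-:9]C(=O)C(F)(F)F`, which bears N3, N7 and N9, and partner B is `[CH2:6]=[CH:2]OC(C)=O`, which bears C2 and C6. Reading the drawing: N3 carries a methyl group and is double-bonded to N7, N7 carries a methyl group and the formal plus charge, and N9 carries the formal minus charge and the trifluoroacetyl group. C2 carries the acetoxy group and C6 is a bare methylene end. N3-C6 and N9-C2 are the two bonds that form, while N3-N7 and C6-C2 each drop to a single bond. The product is a five-membered ring of three nitrogens and two carbons.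

The forecaster reasoned that the filled orbital of partner B should feed the empty orbital of partner A. It expected the largest lobe of that empty orbital on N3. It expected C6 to carry the largest filled amplitude, since the oxygen on C2 should push density into the double bond. The forecaster concluded that N3-C6 should be the shorter of the two contacts. It reasoned that N9-C2 should stay longer, with partial positive character on C2 tolerating the stretch. The forecaster judged that both forming bonds should still be long at the saddle point, so the transition state should be early. The forecaster thought that a reactive dipole and that polar pairing should lower the barrier.

Now the saddle point itself. The optimised structure has N3-C6 at 1.98 Å at the transition state, and the forecast of 2.12 Å for N3-C6 is 0.14 Å longer than the calculated value and counts as a hit. For the other forming bond, the calculation has N9-C2 at 2.22 Å, and the forecast of 2.55 Å for N9-C2 is 0.33 Å longer than the calculated value. The finished ring has N3-C6 at 1.45 Å at the product end of the path and N9-C2 at 1.47 Å.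

How far have the bonds come? First a convention: the charges are IAO charges and the bond orders are of Wiberg's kind, in the IAO basis, at B3LYP-D3(BJ)/def2-SVP. Here the forming bonds show an N3-C6 bond order of 0.48 at the transition state and an N9-C2 bond order of 0.29. The two drawn double bonds stand at an N3-N7 bond order of 1.31 and a C6-C2 bond order of 1.41. N3-C6 has covered 48% of the way to its product bond order, and N9-C2 has covered 30% of the way to its product bond order. On average the two forming bonds stand at 39% of their change in bond order. The blind forecast that the transition state would be early holds: this is an early transition state.

Over to the frontier orbitals: the gap from the HOMO of partner B to the LUMO of partner A at B3LYP-D3(BJ)/def2-SVP, 4.2 eV, is smaller than the gap from the HOMO of partner A to the LUMO of partner B at B3LYP-D3(BJ)/def2-SVP, 6.7 eV. As for charge, partner A has taken up 0.15 e of charge at the transition state, and partner B has given up 0.15 e of charge at the transition state.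

Now the energies, with the convention spelled out: unless something else is named, an energy here is an electronic energy at ωB97M-V/def2-TZVP on geometries from B3LYP-D3(BJ)/def2-SVP in the gas phase, and a barrier is counted from the complex of the two partners. Splitting the climb into distortion and interaction, the 11.5 kcal/mol of electronic energy to distort partner A, the 12.2 kcal/mol of electronic energy to distort partner B and the electronic interaction energy of -17.6 kcal/mol between them add up to the barrier of 6.1 kcal/mol in electronic energy above the separated molecules at B3LYP-D3(BJ)/def2-SVP in the gas phase. For the step as drawn, the calculation arrives at a barrier in electronic energy above the complex of the two partners at ωB97M-V/def2-TZVP//B3LYP-D3(BJ)/def2-SVP in the gas phase that comes to 24.6 kcal/mol. The blind forecast of 16.0 kcal/mol for the barrier in electronic energy above the complex of the two partners at ωB97M-V/def2-TZVP//B3LYP-D3(BJ)/def2-SVP in the gas phase lies 8.6 kcal/mol under the calculated value.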